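`Cl[C:7]#[N+:2][N-:1]c1ccccc1.FC(F)(F)[C:3]#[N:5]>>FC(F)(F)[c:3]1[n:1](-c2ccccc2)[n:2][c:7](Cl)[n:5]1`

`Cl[C:7]#[N+:2][N-:1]c1ccccc1.c1coc([C:3]#[N:5])n1>>Cl[c:7]1[n:2][n:1](-c2ccccc2)[c:3](-c2ncco2)[n:5]1`

Taken from left to right as drawn, each of the two reactions is a 1,3-dipolar cycloaddition of a nitrile imine to a cyano group.

The two reactions differ in one group, the one on C3: a trifluoromethyl group in the trifluoromethyl member, an oxazol-2-yl group in the oxazol-2-yl member, joined there through the ring carbon between the ring oxygen and the ring nitrogen. The left-hand side of each member holds two molecules. One is the same in both: a chain in which C7 carries a chlorine atom and is triple-bonded to N2, N2 is bonded to N1, and N1 carries a phenyl group, with a formal positive charge on N2 and a formal negative charge on N1. The other is the member's cyano compound, with C3 triple-bonded to N5. The right-hand side of each member is one molecule, a ring of three nitrogen atoms and two carbon atoms, free of formal charges. Two bonds form: C7-N5 and N1-C3. They close the ring through C3, N1, N2, C7 and N5. No pair of atoms bonded on the left-hand side is parted on the right-hand side. C7-N2 and N5-C3 are drawn as triple bonds on the left-hand side; on the right-hand side each is a ring bond, and neither is triple. The changed group sits directly on C3, an atom whose bonds change: on the left-hand side C3 is the carbon of the cyano group, on the right-hand side the ring carbon bonded to N1 and N5.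

Gas phase and electronic energy are common to the four reaction energies; for both members the reaction energy is taken between the separate, relaxed molecules of the two sides, right-hand side less left-hand side; reactants and products keep the structures optimised at B3LYP-D3(BJ)/def2-SVP, at whichever level their energy is computed; reaction energies are ranked with their signs, the more negative being the lower, and not ranked at 1.0 kcal/mol or less apart.

For the reaction energy at B3LYP/def2-SVP the calculation returns -84.0 kcal/mol for the trifluoromethyl member and -79.6 kcal/mol for the oxazol-2-yl member; the two differ by 4.4 kcal/mol, with the trifluoromethyl member the lower.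

Taken at B3LYP-D3(BJ)/def2-SVP, the reaction energy is -90.3 kcal/mol in the trifluoromethyl member's case and -86.5 kcal/mol in the oxazol-2-yl member's; the difference comes to 3.8 kcal/mol, and the lower value belongs to the trifluoromethyl member.

The oxazol-2-yl member's reaction energy less the trifluoromethyl member's equals the energy of an exchange on paper, in which the oxazol-2-yl member's reaction runs forwards and the trifluoromethyl member's backwards.

From B3LYP/def2-SVP to B3LYP-D3(BJ)/def2-SVP, -6.3 kcal/mol is the shift of the trifluoromethyl member's reaction energy and -6.9 kcal/mol that of the oxazol-2-yl member's: the difference goes from +4.4 kcal/mol to +3.8 kcal/mol, a change of 0.6 kcal/mol.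

The count for this class covers 30 pairs built from 34 reactions: one reaction energy shifts by 5.9 kcal/mol and a pair's difference by 0.4 kcal/mol (median sizes); in eight pairs out of ten the difference changes by 0.6 kcal/mol at most; for the 21 pairs that can be ranked at B3LYP/def2-SVP, the ranking at B3LYP-D3(BJ)/def2-SVP is the same in 20, reversed in none and too close to call in 1; this pair was itself counted for the class.

In the case of one more pair from this class, the difference at B3LYP-D3(BJ)/def2-SVP can be put equal to the one at B3LYP/def2-SVP, a rule that is off by 0.6 kcal/mol or less eight times out of ten; the ranking is kept in 20 of 21 ranked pairs; for a single reaction energy the median shift is 5.9 kcal/mol: at least twice a difference's 0.4 kcal/mol; the accuracy of either level is not what these counts test.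

The rule, applied to this pair, misses by 0.6 kcal/mol, within the 0.6 kcal/mol allowed; the trifluoromethyl member stays the lower member, at B3LYP/def2-SVP and at B3LYP-D3(BJ)/def2-SVP.

How often such an estimate holds was counted on some computed cases of the class; for further cases it may hold less often.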